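In `CC(C)/[CH:5]=[S+:9]/[O-:2]` an isopropyl group sits on C5, which also carries one hydrogen. C5 is drawn with a double bond to S9, and S9 carries O2 through a single bond, with a formal positive charge on S9 and a formal negative charge on O2. These three atoms make a chain whose open ends are C5 and O2. In `Fc1ccccc1[CH:8]=[CH2:4]` the two carbons of the vinyl group differ: C8 bears an aromatic ring with a fluorine on the ring carbon next to the point of attachment, and C4 is a methylene end. C4 and C8 are joined by a double bond. The isopropyl group and the fluorophenyl ring thus stand on atoms that take part in the step, while the bonds within each group stay as drawn.

The product as drawn is `CC(C)[C@@H:5]1[S:9][O:2][C@@H:8](c2ccccc2F)[CH2:4]1`. Its ring has five members, and going round it one meets C5, S9, O2, C8 and C4. Reading the labels around this ring tells how the partners are joined. The chain end C5 is bonded to the methylene carbon C4, and the chain end O2 is bonded to C8, the carbon with the aromatic ring. So C5-C4 and O2-C8 are the two new bonds. C5-S9 drops to a single bond, and C4-C8 drops to a single bond. S9-O2 is drawn single on both sides of the arrow. S9 ends with two single bonds, one to C5 and one to O2, and the product as drawn carries no formal charge. C4 lies between C5 and C8 in the ring, so the isopropyl group and the fluorophenyl ring stand on the two carbons that flank it. Both C5 and C8 are drawn as stereocentres. At the saddle point the reacting atoms form a ring of five atoms, and the transition state is exo.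

Each number in a solvent rests on single points at the gas-phase geometries, in electronic energy at B3LYP-D3(BJ)/def2-SVP, and is set against the gas phase; the barrier is counted from the complex of the two partners; up to 0.5 kcal/mol counts as about the same. The calculation gives this step a barrier of 16.0 kcal/mol in the gas phase. Acetonitrile lowers the barrier by 0.6 kcal/mol in the conductor-like model and lowers it by 1.4 kcal/mol in SMD. Toluene lowers the barrier by 0.3 kcal/mol in the conductor-like model and lowers it by 1.0 kcal/mol in SMD: the first counts as about the same as in the gas phase. In the conductor-like model the barrier comes out about the same in acetonitrile and in toluene: 0.3 kcal/mol apart. Charges are IAO charges. The labelled atoms are C5, S9 and O2 of the chain and C4 and C8 of the vinyl group: at them C5-C4 and O2-C8 form, and C5-S9 and C4-C8 each drop to a single bond. The labelled atoms bear 0.44 e less charge, whatever its sign, at the transition state than at the reactant end of the path. Take 100 steps computed alike whose labelled atoms bear over 0.10 e less charge, signs aside, at the transition state: acetonitrile in the conductor-like model lowers the barrier in 31 of them, leaves it about the same in 35 and raises it in 34; this step is among the 31 with the lower barrier; in SMD acetonitrile lowers this step's barrier. B3LYP-D3(BJ)/def2-SVP puts this step's gas-phase barrier too low: on the same geometries ωB97M-V/def2-TZVP gives 24.0 kcal/mol.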